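Notes to self, starting at the reactant end of the path with every bond still as drawn. The reactant is `C[C@@]12CO[C@@H]1C2`, with labels `C[C@]12C[C@H]1[O:2][CH2:1]2`. It is a bicycle: a four-membered ring holding O2 shares an edge with a three-membered carbon ring, and a methyl group stands on one of the two shared carbons. C1 is the methylene carbon of the four-membered ring. Its neighbours are O2 on one side and the methyl-bearing carbon on the other, and it carries H1a and H1b.

The whole reaction is `C[C@]12C[C@H]1[O:2][CH2:1]2>>C[C@]12C[C@H]1[O+:2]=[C-:1]2.[H][H]`. Both hydrogens leave from the same carbon. C1-H1a breaks, C1-H1b breaks, and H1a-H1b forms, so the products are `C[C@@]12[C-:1]=[O+:2][C@@H]1C2` and `[H][H]`. In the ring product C1 is drawn with a negative formal charge and O2 with a positive one, and O2-C1 rises to a double bond in the drawing. The reacting atoms C1, H1a and H1b make a ring of three atoms at the transition state.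

Questions to carry along the path. Where do H1a and H1b stand near the start of the stretch in which the bonds change, and what is the energy there? Where in that stretch is the transition state, and how high is it? Do the three bond changes come in one go or in separate stages? What is left of the two bonds from C1 to hydrogen near the product end?

Conventions, so I do not mix things up later: by bond order is meant the Wiberg bond order in the IAO basis. Also, the level is B3LYP-D3(BJ)/def2-SVP in the gas phase and the energies are given in electronic energy, unless something else is named; a barrier is counted from the minimum at the reactant end of the path.

Near the start of the stretch the things to look at are the two bonds from C1 to hydrogen, side by side, and the gap between the two hydrogens. The calculation finds that at 1% of the stretch of the path in which the bonds change the electronic energy at B3LYP-D3(BJ)/def2-SVP in the gas phase is 58.3 kcal/mol above the minimum at the reactant end of the path, with H1a-H1b at 1.44 Å (bond order 0.02), C1-H1a at 1.47 Å (0.85), C1-H1b at 1.09 Å (0.91).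

Next, the top of the path. According to the calculation, the transition state lies at 37% of the stretch of the path in which the bonds change. Going by the bond orders, judged by how far the bond changes have come, the transition state is central. The calculation also finds that C1-H1b and H1a-H1b are about equally far along at the transition state.

On the question of stages, the calculation says that along the path the bonds change in one stage. For each bond there is a marker of its own. C1-H1a reaches half of its change at 38% of the stretch of the path in which the bonds change. C1-H1b reaches half of its change at 43% of that stretch. H1a-H1b reaches half of its change at 44% of that stretch.

Now the height. The calculation gives a barrier of 89.3 kcal/mol in electronic energy above the minimum at the reactant end of the path at B3LYP-D3(BJ)/def2-SVP in the gas phase. With the second method on the same geometries, the calculation gives a barrier of 92.9 kcal/mol in electronic energy above the minimum at the reactant end of the path at ωB97M-V/def2-TZVP//B3LYP-D3(BJ)/def2-SVP in the gas phase.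

Past the top, what to check is the hydrogen pair against its distance from C1, and the energy that remains on the product side. The calculation finds that at 76% of the stretch of the path in which the bonds change the electronic energy at B3LYP-D3(BJ)/def2-SVP in the gas phase is 82.7 kcal/mol above the minimum at the reactant end of the path, with H1a-H1b at 0.77 Å (bond order 0.85), C1-H1a at 2.41 Å (0.12), C1-H1b at 1.77 Å (0.14).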